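`c1cc([C:7]([CH:9]=[C:1]=[O:2])=[O:4])co1.CS(=O)(=O)/[N:3]=[CH:10]/C>>CS(=O)(=O)[N:3]1[C:1](=[O:2])[CH:9]=[C:7](c2ccoc2)[O:4][C@H:10]1C`

`CC[C:7](=[O:4])[CH:9]=[C:1]=[O:2].CS(=O)(=O)/[N:3]=[CH:10]/C>>CC[C:7]1=[CH:9][C:1](=[O:2])[N:3](S(C)(=O)=O)[C@@H:10](C)[O:4]1`

Taken from left to right as drawn, the one reaction is a [4+2] cycloaddition of an alpha-oxoketene with an imine to a 2,3-dihydro-1,3-oxazin-4-one and so is the other.

The 3-furyl member and the ethyl member start from the same imine, with a methylsulfonyl group on N3, a methyl group on C10 and a double bond between those two atoms. Each imine meets a chain of the same build: C7 carries the carbonyl oxygen O4 and is joined through C9 to the ketene carbon C1, which carries O2. Each left-hand side is therefore two separate molecules, and each right-hand side is one molecule with a six-membered ring, running O4, C7, C9, C1, N3, C10 and back to O4.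

The right-hand side has two bonds that the left-hand side lacks: O4-C10 forms, and C1-N3 forms. O4-C7 drops to a single bond, C9-C1 drops to a single bond, and C10-N3 drops to a single bond. C7-C9 rises to a double bond, which lies inside the ring.

The one group that is changed stands on C7: a 3-furyl group in the 3-furyl member, an ethyl group in the ethyl member. On the left-hand side it sits on a carbonyl carbon, and on the right-hand side on a ring carbon between O4 and C9. That places it directly on an atom whose bonds change. In the ring, C1 and C10 stand two bonds from C7, and N3 stands three bonds from it.

What is compared throughout is the electronic reaction energy in the gas phase; two reaction energies within 1.0 kcal/mol of each other are too close to call; otherwise the more negative one is named as the lower; a reaction energy is, for both members, the difference between the separate, relaxed molecules of the two sides, left-hand side subtracted from right-hand side; the structures of reactants and products were optimised once, at B3LYP-D3(BJ)/def2-SVP, and both levels use them.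

The 3-furyl member's reaction energy at B3LYP/def2-SVP amounts to -30.6 kcal/mol, the ethyl member's to -29.3 kcal/mol: the 3-furyl member is lower in reaction energy by 1.3 kcal/mol.

For the reaction energy at B3LYP-D3(BJ)/def2-SVP the calculation returns -40.4 kcal/mol for the 3-furyl member and -39.4 kcal/mol for the ethyl member; with a difference of 1.0 kcal/mol no lower member is named.

The ethyl member's reaction energy less the 3-furyl member's equals the energy of an exchange on paper, in which the ethyl member's reaction runs forwards and the 3-furyl member's backwards.

Between B3LYP/def2-SVP and B3LYP-D3(BJ)/def2-SVP the shifts in reaction energy are -9.8 kcal/mol for the 3-furyl member, -10.1 kcal/mol for the ethyl member; the difference was +1.3 kcal/mol and becomes +1.0 kcal/mol: a change of 0.3 kcal/mol.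

The count for this class covers 40 pairs built from 35 reactions: signs aside, the median is 10.1 kcal/mol for a reaction energy's shift and 0.6 kcal/mol for a difference's change, and 1.1 kcal/mol bounds the change in eight pairs out of ten; 30 pairs can be ranked at B3LYP/def2-SVP, and at B3LYP-D3(BJ)/def2-SVP the ranking is unchanged in 27, reversed in none and lost, as too close, in 3; this pair was itself counted.

If a further pair from the class is to be judged, the difference at B3LYP/def2-SVP serves as the estimate at B3LYP-D3(BJ)/def2-SVP, to within 1.1 kcal/mol eight times out of ten; the lower member stays the lower in 27 of 30 pairs that can be ranked; for a single reaction energy the median shift is 10.1 kcal/mol, two times the difference's 0.6 kcal/mol or more; what is measured is the change of level, not the error of either level.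

In this pair the difference changes by 0.3 kcal/mol, within the rule's 1.1 kcal/mol; the ranking that can be given at B3LYP/def2-SVP, with the 3-furyl member lower, is too close to call at B3LYP-D3(BJ)/def2-SVP.

How often such an estimate holds was counted on some computed cases of the class; for further cases it may hold less often.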